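Question: for the loss of dihydrogen from `[OH:7][N:9]=[C:2]1CO[CH2:5]1`, how high is the barrier, and by how much does the number move when the level of theory is changed while the structures are kept?

Answer. Start with the bonds. One new bond, H7-H5, forms. Two bonds break: C5-H5, which holds a hydrogen on the ring carbon next to the oxime carbon, and O7-H7, the bond of the hydroxyl group. The chain between these two hydrogens has to be redrawn in the same step. C2-C5 rises to a double bond, N9-C2 drops to a single bond, and O7-N9 rises to a double bond. The labelled reaction is `C1O[CH2:5][C:2]1=[N:9][OH:7]>>[H][H].C1O[CH:5]=[C:2]1[N:9]=[O:7]`. The products are `[H][H]` and the nitroso compound `O=NC1=COC1`, in which the four-membered ring with its oxygen atom is still intact.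

Counting the atoms that take part, H5, C5, C2, N9, O7 and H7, gives six, and at the saddle point these reacting atoms form a ring of six atoms.

Three things are open. How high is the barrier at the level that found the structures? What do the other levels give for it? How does the reaction energy come out at each of them?

A convention is needed for the energies: the level is B3LYP-D3(BJ)/def2-SVP in the gas phase and the energies are given in electronic energy, unless something else is named; a barrier is counted from the minimum at the reactant end of the path.

For the barrier the calculation gives this result: keeping the structures of the saddle point and of the minima on both sides as B3LYP-D3(BJ)/def2-SVP gave them, the barrier in electronic energy above the minimum at the reactant end of the path in the gas phase is 59.6 kcal/mol at B3LYP-D3(BJ)/def2-SVP, 60.7 kcal/mol at B3LYP/def2-SVP and 69.8 kcal/mol at M06-2X/def2-TZVP. At the geometry's own level the calculation also gives a 42.4 kcal/mol reaction energy in electronic energy between the minima at the two ends of the path at B3LYP-D3(BJ)/def2-SVP in the gas phase.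

Now take the other levels one by one, beginning with the one whose name differs only by the dispersion term. For the barrier, set against B3LYP-D3(BJ)/def2-SVP, B3LYP/def2-SVP//B3LYP-D3(BJ)/def2-SVP raises the barrier, counted from the minimum at the reactant end of the path, by 1.2 kcal/mol, both in electronic energy in the gas phase. Between the two ends of the path the calculation then gives a 41.8 kcal/mol reaction energy in electronic energy between the minima at the two ends of the path at B3LYP/def2-SVP//B3LYP-D3(BJ)/def2-SVP in the gas phase.

The remaining level has another functional and another basis set in its name. According to the calculation, set against B3LYP-D3(BJ)/def2-SVP, M06-2X/def2-TZVP//B3LYP-D3(BJ)/def2-SVP raises the barrier, counted from the minimum at the reactant end of the path, by 10.2 kcal/mol, both in electronic energy in the gas phase. For the two ends of the path the calculation gives a 48.1 kcal/mol reaction energy in electronic energy between the minima at the two ends of the path at M06-2X/def2-TZVP//B3LYP-D3(BJ)/def2-SVP in the gas phase.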